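Before anything is claimed, what do the drawings settle? A diene meets `[CH2:4]=[CH:2]C=O`, and the aldehyde group of that partner sits on C2. The diene is `[CH2:5]=[CH:8][C:3](=[CH2:1])F` in the fluoro member and `[CH2:5]=[CH:8][C:3](=[CH2:1])S(C)(=O)=O` in the methylsulfonyl member. The one group that varies sits on C3, an inner carbon of the diene. No new bond forms at C3 itself. Its neighbours are C1 and C8. Two bonds form, C1-C4 and C5-C2, and C5 is bonded to C8. Each reaction closes a six-membered ring, and in the drawn product the double bond stands at C8-C3.

What should the group do? The forecaster reasoned that the aldehyde group would make the partner electron-poor, and that the reaction would run best with an electron-rich diene. It thought that fluorine would leave the diene close to the unsubstituted parent. The forecaster argued that the methylsulfonyl group would drain density from the diene and widen the gap to the empty orbital of the partner. It concluded that the fluoro member would have the lower barrier, and that a clear gap would separate the two members.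

The level is ωB97M-V/def2-TZVP//B3LYP-D3(BJ)/def2-SVP in the gas phase and the energies are given in electronic energy, unless something else is named; a barrier is counted from the separated molecules. The members are compared by their exo transition states, and the endo ones are left out. On the ordering of the two members, the blind forecast that the fluoro member would have the lower barrier does not hold: the barrier in electronic energy above the separated molecules at ωB97M-V/def2-TZVP//B3LYP-D3(BJ)/def2-SVP in the gas phase for the methylsulfonyl member, 14.2 kcal/mol, is lower than that for the fluoro member, 18.1 kcal/mol. The blind forecast of 3.0 kcal/mol for the gap by which the fluoro member would lie below the other, both barriers taken in electronic energy above the separated molecules at ωB97M-V/def2-TZVP//B3LYP-D3(BJ)/def2-SVP in the gas phase, came out 6.9 kcal/mol too large. Between the two members as computed, the barrier in electronic energy above the separated molecules at ωB97M-V/def2-TZVP//B3LYP-D3(BJ)/def2-SVP in the gas phase of the fluoro member lies 3.9 kcal/mol above that of the methylsulfonyl member.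

A barrier by itself leaves open what the atoms are doing at the transition state. Charges are IAO charges and bond orders are Wiberg bond orders in the IAO basis, at B3LYP-D3(BJ)/def2-SVP. Does a group on C3 reach the bond at its neighbour C1 and leave the bond at C5 alone? That has to be asked member by member. Taking the two forming bonds in turn, C1-C4 is further along than C5-C2 at the transition state of the methylsulfonyl member. The same question put to the other diene brings this: C1-C4 is further along than C5-C2 at the transition state of the fluoro member.

How far has each forming bond come in the two members, and what charge sits on the outer carbons C5 and C4? The two members are about the same in the share of its change in bond order that C5-C2 has made, the share of its change in bond order that C1-C4 has made, the charge on C5 and the charge on C4, all at the transition state. And where on the path does the saddle point stand? The transition state is early in both members.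

Where does each step end? In the calculation, the reaction energy in electronic energy between the separate, relaxed molecules of the two sides at ωB97M-V/def2-TZVP//B3LYP-D3(BJ)/def2-SVP in the gas phase for the methylsulfonyl member, -49.6 kcal/mol, is lower than that for the fluoro member, -45.6 kcal/mol.

What of the two reacting carbons still open, C2 and C1? The charge on C2 at the transition state of the methylsulfonyl member, -0.18 e, is more positive than that at the transition state of the fluoro member, -0.22 e. Next to C3, the charge on C1 at the transition state of the methylsulfonyl member, -0.23 e, is more positive than that at the transition state of the fluoro member, -0.29 e.

Does the charge on C1 go along with the barrier here?

In this pair the lower barrier in electronic energy above the separated molecules at ωB97M-V/def2-TZVP//B3LYP-D3(BJ)/def2-SVP in the gas phase goes with the less negative charge on C1 at the transition state.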